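`CCC/[C:8](C)=[S+:1]/[O-:7].c1coc(C[C:3]#[CH:6])n1`

One group separates the two alkynes. The methylene carbon on C3 carries an oxazol-2-yl ring in `C#CCc1ncco1` and a difluoromethyl group in `C#CCC(F)F`; all else is identical, and the partner in both reactions is `CCC/C(C)=[S+]/[O-]`. For the oxazol-2-yl member the reaction is drawn as `CCC/[C:8](C)=[S+:1]/[O-:7].c1coc(C[C:3]#[CH:6])n1>>CCC[C@@:8]1(C)[S:1][O:7][C:3](Cc2ncco2)=[CH:6]1`, and the difluoromethyl member carries the same labels on its reacting atoms. Two bonds form: C8 of the partner joins C6, the terminal carbon of the alkyne, and O7 joins C3, the internal alkyne carbon. C8-S1 drops to a single bond, C3-C6 drops from a triple to a double bond, and the product holds a ring of five atoms: C8, S1, O7, C3 and C6. The changed group stands on neither alkyne carbon; one methylene carbon lies between it and C3, and no bond forms at the group itself.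

What does a change at this remove do to the barrier? Does it reach the bond closing at C3, the alkyne carbon nearest the group? Does it reach the bond closing at C6, one atom further out? And where does the step end?

Energies come in here, and unless the sentence names something else, read every energy as electronic energy at ωB97M-V/def2-TZVP on geometries from B3LYP-D3(BJ)/def2-SVP in the gas phase and every barrier as measured from the separated molecules. Between the two alkynes, from the difluoromethyl member to the oxazol-2-yl member the barrier in electronic energy above the separated molecules at ωB97M-V/def2-TZVP//B3LYP-D3(BJ)/def2-SVP in the gas phase goes up by 1.1 kcal/mol, from 21.7 kcal/mol to 22.8 kcal/mol.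

The transition states come next, one bond at a time. O7-C3 closes on C3, the atom attached to the methylene carbon that bears the group. In the calculation, O7-C3 at the transition state of the oxazol-2-yl member, 2.23 Å, is shorter than that bond at the transition state of the difluoromethyl member, 2.28 Å. Then comes C8-C6, the bond at the terminal carbon of the alkyne. The oxazol-2-yl member has lengths of 2.15 Å for C8-C6 and 2.23 Å for O7-C3 at the transition state of the oxazol-2-yl member, and the difluoromethyl member has lengths of 2.13 Å for C8-C6 and 2.28 Å for O7-C3 at the transition state of the difluoromethyl member. Lengths are one measure of progress; bond orders are another, and the bond orders are of Wiberg's kind, in the IAO basis, at B3LYP-D3(BJ)/def2-SVP. How far have the two forming bonds come, and how evenly? The two members are about the same in the C8-C6 distance, the mean share of their change in bond order that the two forming bonds have made and the synchronicity, all at the transition state. The place of the saddle point along the path is the next question: the transition state is early in both members. The step ends at the ring product, where the reaction energy in electronic energy between the separate, relaxed molecules of the two sides at ωB97M-V/def2-TZVP//B3LYP-D3(BJ)/def2-SVP in the gas phase for the difluoromethyl member, -50.8 kcal/mol, and that for the oxazol-2-yl member, -51.0 kcal/mol, are about the same. For the same two saddle points, the barrier in electronic energy above the separated molecules at B3LYP-D3(BJ)/def2-SVP in the gas phase for the difluoromethyl member, 11.3 kcal/mol, is lower than that for the oxazol-2-yl member, 12.9 kcal/mol.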